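The bonds that form and break in this step belong to a palladium alkyl complex: `[Pd:2]([C@H:4](C(=O)OC)[CH2:5]c1c(nc(N)nc1-c1ccncc1)O)(<-[C:1]1N(C=CN1c1c(cccc1C(C)C)C(C)C)c1c(cccc1C(C)C)C(C)C)[Cl:6]>>[PdH:2]<-1(<-[C:1]2N(C=CN2c2c(C(C)C)cccc2C(C)C)c2c(C(C)C)cccc2C(C)C)(<-[CH:5](=[CH:4]1C(OC)=O)c1c(-c2ccncc2)nc(nc1O)N)[Cl:6]` As drawn, Pd2-H5 forms, and C5-H5 breaks; C5 joins Pd2 as part of the bound alkene. What happens here is the loss of a beta hydrogen from a palladium alkyl to the metal. An arrow in the drawing marks a ligand atom that lends electrons to the metal, and arrows from neighbouring carbons stand for one side-on hold. The structures and energies were taken from the neural network potential OrbMol v2. In the starting complex Pd2 holds a bis(diisopropylphenyl) imidazolylidene carbene and chloride. The third partner on the metal is the alkyl chain: C4 carries a methyl ester, and C5 carries a pyrimidine ring with a hydroxy group on one flank, a pyridine ring on the other, and an amino group between the two ring nitrogens. The drawing omits it, but at the start H5 and C5 are already held by Pd2, an agostic contact. This is a single step of the cycle, from a complex taken as already formed.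

The forecaster, given the structures, the kind of step and a remark on the starting form and no number, took the start for a tight agostic complex in which the C5-H5 bond was already stretched and weakened, and judged that little further distortion was needed. The cost, it reasoned, lay mostly in pulling H5 fully onto the metal while C4 and C5 rotated into the coordination plane. It saw C4 opposite the carbene C1, two strong donors competing across the metal, and thought that this weakened Pd2-C4 and helped the step, while the new hydride, landing roughly opposite chloride, offset much of the price of breaking a carbon-hydrogen bond. The ester on C4 and the electron-poor pyrimidine ring on C5 looked to it like the makings of a good acceptor alkene for the electron-rich metal, and it judged that the flattening at C4 and C5 would ease the crowding from the diisopropylphenyl arms. A weak contact between the hydroxy group and chloride seemed possible, with little net effect. It therefore settled on a small barrier and a product somewhat uphill. It placed the saddle late, with Pd2-H5 almost finished and C5-H5 already largely broken.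

How does the hydrogen travel between carbon and metal? In the first minimum C5-H5 is 1.20 Å, at the saddle point 1.69 Å, and the guess for C5-H5 in the transition structure, 1.50 Å, ended up 0.19 Å too short. Pd2-H5 moves from 1.55 Å at the saddle to 1.54 Å in the second minimum; the forecast of 1.60 Å for Pd2-H5 at the transition state came out 0.05 Å too long. At the saddle point the angle C5-H5-Pd2 is 87°, in the second minimum 70°. The two carbons of the future alkene come next. In the first minimum Pd2-C5 is 2.27 Å, at the saddle point 2.23 Å, and Pd2-C4 runs from 2.03 Å through 2.11 Å at the transition state to 2.26 Å. C4-C5 is 1.48 Å in the first minimum, 1.41 Å at the saddle and 1.36 Å in the second minimum. The carbene and chloride complete the set of contacts on the metal. Pd2-C1 runs from 2.06 Å in the first minimum to 2.04 Å at the saddle point and to 1.98 Å in the second minimum, and in the first minimum Pd2-Cl6 is 2.31 Å, at the saddle point 2.37 Å, in the second minimum 2.41 Å. On Pd2, C4 lies opposite C1 at the start and the former H5 opposite Cl6 at the end; rearranged forms were not examined. The bound alkene ends with its two groups on opposite sides of the double bond.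

The energies come last. OrbMol v2 aims to copy ωB97M-V/def2-TZVPD, and a small network trained at this level on similar steps corrected its electronic energies. Zero-point energy is left out of the electronic energies, and a hydrogen moves in this step. How much does the step cost, and where does it finish? Gas-phase electronic energy is meant, counted from the starting minimum. The path begins with a climb of 4.7 kcal/mol to the saddle point. The path began from one starting conformer. For the barrier the guess was 5.0 kcal/mol, 0.3 kcal/mol too high. The step ends 4.3 kcal/mol below its start, and for the end minus the start the guess stood at 2.0 kcal/mol, 6.3 kcal/mol too high.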